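Notes to self, reading the drawing: `C[C:7]#[N+:4][CH-:3]/[CH:10]=[C:9](/c1ccccc1F)[CH3:5]>>C/[CH:7]=[N:4]/[CH:3]=[CH:10]\[C:9](c1ccccc1F)=[CH2:5]`. C7 carries a methyl group and is joined to N4 by a triple bond. N4 holds the formal plus charge, and its other neighbour, C3, holds the formal minus charge. C3 is bonded to C10, and C10 is joined by a double bond to C9. C9 carries a phenyl ring with a fluorine beside the point of attachment, and it also carries the methyl carbon C5, which holds H5.

On the product side the former H5 sits on C7, so the H5-C7 bond forms and the H5-C5 bond breaks. As drawn, C5-C9 rises to a double bond, C9-C10 drops to a single bond, C10-C3 rises to a double bond and N4-C7 drops to a double bond.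

As drawn, from left to right, this step is a [1,6] shift of hydrogen from a methyl group, cis to the dipole on the far carbon of the vinyl group, to the nitrile carbon of a C-vinyl nitrile ylide, giving a 2-azatriene.

What I want pinned down for later: how high is the saddle point above the reactant? Which number is "the barrier" once zero-point energy, enthalpy, free energy, the low-mode treatment and the standard state come in? And from where does the count start?

Energies are given in electronic energy at ωB97M-V/def2-TZVP//B3LYP-D3(BJ)/def2-SVP in the gas phase and a barrier is counted from the reactant at its lowest located minimum, unless something else is named. The climb to the saddle point comes out as a 13.8 kcal/mol barrier at ωB97M-V/def2-TZVP//B3LYP-D3(BJ)/def2-SVP in the gas phase, in electronic energy, above the reactant at its lowest located minimum. With zero-point energy, the calculation has an 11.6 kcal/mol barrier at ωB97M-V/def2-TZVP//B3LYP-D3(BJ)/def2-SVP in the gas phase, in electronic energy with zero-point energy, above the reactant at its lowest located minimum. Enthalpy brings a 10.6 kcal/mol barrier at ωB97M-V/def2-TZVP//B3LYP-D3(BJ)/def2-SVP in the gas phase, in enthalpy, above the reactant at its lowest located minimum. Harmonic free energy comes to a 13.4 kcal/mol barrier at ωB97M-V/def2-TZVP//B3LYP-D3(BJ)/def2-SVP in the gas phase, in free energy (harmonic, 1 atm), above the reactant at its lowest located minimum. The barrier, counted from the reactant at its lowest located minimum, moves by 0.4 kcal/mol when free energy (harmonic, 1 atm) takes the place of electronic energy at B3LYP-D3(BJ)/def2-SVP in the gas phase: the two values count as about the same.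

Reminder on the low modes: the treatment after Grimme places each vibration's entropy between that of a harmonic oscillator and that of a free rotor, closer to the rotor the softer the vibration, while zero-point energy and enthalpy stay harmonic. With that treatment in place, the count stands at a 12.9 kcal/mol barrier at ωB97M-V/def2-TZVP//B3LYP-D3(BJ)/def2-SVP in the gas phase, in free energy (low modes after Grimme, 1 atm), above the reactant at its lowest located minimum.

Now the standard state. Harmonic free energy in the other standard state is a 13.4 kcal/mol barrier at ωB97M-V/def2-TZVP//B3LYP-D3(BJ)/def2-SVP in the gas phase, in free energy (harmonic, 1 M), above the reactant at its lowest located minimum. The low-mode version there is a 12.9 kcal/mol barrier at ωB97M-V/def2-TZVP//B3LYP-D3(BJ)/def2-SVP in the gas phase, in free energy (low modes after Grimme, 1 M), above the reactant at its lowest located minimum.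

Where does the count start? So far every barrier has stood on the reactant at its lowest located minimum. The path itself begins at a minimum of its own, and from there the calculation has a 12.9 kcal/mol barrier at ωB97M-V/def2-TZVP//B3LYP-D3(BJ)/def2-SVP in the gas phase, in electronic energy, above the minimum at the reactant end of the path.

Last, where the step leads. The step has a reaction energy of -27.1 kcal/mol at ωB97M-V/def2-TZVP//B3LYP-D3(BJ)/def2-SVP in the gas phase, in electronic energy, between the minima at the two ends of the path. The same path carries a reaction energy of -20.9 kcal/mol at B3LYP-D3(BJ)/def2-SVP in the gas phase, in electronic energy, between the minima at the two ends of the path.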